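When the dipole `FC(F)(F)[C:1]#[N+:8][S-:9]` meets the imine `C[C:6](C)=[N:5]CC#N`, which of its two ways of adding has the lower barrier, and what tells the two transition states apart?

Both paths start from these same two molecules and differ in which end of the dipole meets which end of the imine double bond. The dipole has two reacting ends: C1, which bears the trifluoromethyl group, and S9, with N8 between them. The imine offers C6, which bears two methyl groups, and N5, which bears the cyanomethyl group. Two bonds form on each path, one to each end of the dipole.

On the carbon to dipole carbon path, drawn as `FC(F)(F)[C:1]#[N+:8][S-:9].C[C:6](C)=[N:5]CC#N>>C[C:6]1(C)[C:1](C(F)(F)F)=[N:8][S:9][N:5]1CC#N`, C1-C6 forms and S9-N5 forms. The carbon to dipole carbon path: this way round is one of two ways in which these two partners could add; calculation alone does not settle which way such partners take in an experiment. On the carbon to dipole sulfur path, drawn as `FC(F)(F)[C:1]#[N+:8][S-:9].C[C:6](C)=[N:5]CC#N>>C[C:6]1(C)[S:9][N:8]=[C:1](C(F)(F)F)[N:5]1CC#N`, the pairing is crossed: C1-N5 forms and S9-C6 forms.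

The products differ accordingly. In `C[C:6]1(C)[C:1](C(F)(F)F)=[N:8][S:9][N:5]1CC#N` the sulfur atom is bonded to both nitrogen atoms, and the dimethyl carbon is bonded to the carbon bearing the trifluoromethyl group. In `C[C:6]1(C)[S:9][N:8]=[C:1](C(F)(F)F)[N:5]1CC#N` the sulfur atom is bonded to one nitrogen atom and to the dimethyl carbon, and the carbon bearing the trifluoromethyl group is bonded to both nitrogen atoms. Each of these products is a five-membered ring of two carbons, two nitrogens and one sulfur. On each path C6-N5 drops to a single bond. C1-N8 is drawn triple in the dipole and double in each product.

By bond order is meant the Wiberg bond order in the IAO basis, at B3LYP-D3(BJ)/def2-SVP. With that measure in hand, three questions are open. How far have the two new bonds come at each transition state? How high is each barrier? What separates the two transition states?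

Take the carbon to dipole carbon path. The optimised structure there has 2.16 Å for C1-C6 and 2.54 Å for S9-N5 at the transition state of the carbon to dipole carbon path. C1-C6 has made 35% of its change in bond order, and S9-N5 has made 29% of its change in bond order.

Now the crossed pairing. The optimised structure of the carbon to dipole sulfur path has 1.98 Å for C1-N5 and 3.26 Å for S9-C6 at the transition state of the carbon to dipole sulfur path. C1-N5 has made 29% of its change in bond order, and S9-C6 has made 11% of its change in bond order.

The energies come next. The level here is ωB97M-V/def2-TZVP//B3LYP-D3(BJ)/def2-SVP in the gas phase and the kind of energy electronic energy, save where another is named; a barrier is measured from the separated molecules. With both transition states in view, going from the carbon to dipole carbon path to the carbon to dipole sulfur path lowers the barrier in electronic energy above the separated molecules at ωB97M-V/def2-TZVP//B3LYP-D3(BJ)/def2-SVP in the gas phase by 11.6 kcal/mol, from 12.2 kcal/mol to 0.6 kcal/mol. On these barriers, the carbon to dipole sulfur path is favoured over the carbon to dipole carbon path, of the paths computed.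

What tells the two transition states apart? One thing to ask is where each stands along its path. The transition state is early in both paths. The other is the balance between the two new bonds on the carbon to dipole sulfur path: which of them has come further? At the transition state of the carbon to dipole sulfur path, C1-N5 is further along than S9-C6.

And the two products, with their different rings? The reaction energy in electronic energy between the separate, relaxed molecules of the two sides at ωB97M-V/def2-TZVP//B3LYP-D3(BJ)/def2-SVP in the gas phase on the carbon to dipole sulfur path, -53.3 kcal/mol, is lower than that on the carbon to dipole carbon path, -45.0 kcal/mol.

One further comparison remains, on the barriers from the energies that came with the geometries. The barrier in electronic energy above the separated molecules at B3LYP-D3(BJ)/def2-SVP in the gas phase on the carbon to dipole sulfur path, -6.0 kcal/mol, is lower than that on the carbon to dipole carbon path, 6.2 kcal/mol.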